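`[H]/N=C(/C#N)O[CH:6]=[O:3]>>[H]/N=C(/C#N)[O+]=[C-:6][OH:3]` Which atom of the formyl group, the carbon, its hydrogen or the carbonyl oxygen, changes its charge toward the negative side by the greatest amount on the way to the transition state? As drawn, the reactant `[H]/N=C(/C#N)O[CH:6]=[O:3]` is a formate ester whose ester oxygen is bonded to an imine carbon that also bears a cyano group, and the product `[H]/N=C(/C#N)[O+]=[C-:6][OH:3]` has a hydroxyl group on a divalent carbon. O3-H6 forms and C6-H6 breaks, and the reacting atoms form a ring of three atoms at the transition state.

The IAO charges on the named atoms, at B3LYP-D3(BJ)/def2-SVP, in e, each at the reactant end of the path, at the transition state and at the product end: C6 0.40, 0.18, 0.12; H6 0.13, 0.37, 0.40; O3 -0.37, -0.45, -0.40. C6 is the formyl carbon, bonded to the ester oxygen, to the carbonyl oxygen and to one hydrogen, and among the named atoms C6 has become more negative by 0.22 e on the way to the transition state, more than any other. H6 is the only hydrogen on that carbon, and in the product it sits on the oxygen of the hydroxyl group; the largest shift toward positive charge among the named atoms on the way to the transition state is H6's: 0.24 e. By the transition state the larger part of the shift in charge on the named atoms has taken place.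

Once more in the order reactant end of the path, transition state, product end, the bonds that change among the named atoms have these Wiberg orders (IAO basis, at B3LYP-D3(BJ)/def2-SVP): O3-H6 0.06, 0.32, 0.82; C6-H6 0.89, 0.52, 0.01; C6-O3 1.91, 1.68, 1.34; as drawn, the bond from C6 to the ester oxygen also goes from single to double. The transition state has a single imaginary frequency of 1942i cm-1; of the stretching of the two forming and breaking bonds in that mode O3-H6 makes up the largest share, 76%. Reactant end of the path, transition state, product end: in that order, the sum of the Wiberg orders of the changing bonds that end at one atom: C6 (C6-H6 and C6-O3): 2.80, 2.20, 1.35, the transition state's neither the lowest nor the highest of the three by as much as 0.10; H6 (O3-H6 and C6-H6): 0.95, 0.84, 0.83, the transition state's neither the lowest nor the highest of the three by as much as 0.10. For the passage of the formyl hydrogen H6 to the neighbouring oxygen the calculation gives a barrier in electronic energy above the minimum at the reactant end of the path at ωB97M-V/def2-TZVP//B3LYP-D3(BJ)/def2-SVP in the gas phase that comes to 79.3 kcal/mol.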